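`C/[C:4](N)=[C:3](\N)[CH2:6][CH:2]=O`

Four atoms, C2, C6, C3 and C4, make up the ring of reacting atoms at the saddle point of `C/[C:4](N)=[C:3](\N)[CH2:6][CH:2]=O>>C[C@@:4](N)([CH:2]=O)[C:3](N)=[CH2:6]`. In the reactant `C/[C:4](N)=[C:3](\N)[CH2:6][CH:2]=O` the formyl carbon C2 is attached to the methylene carbon C6, C6 is attached to C3, and C3 is joined by a double bond to C4, which carries a methyl group and an amino group. In the product `[CH2:6]=[C:3](N)[C@:4](C)(N)[CH:2]=O` the formyl group stands on C4. The step is thus a shift of the formyl group along the three-carbon chain from C6 to C4. C4-C2 forms and C6-C2 breaks. C6-C3 rises to a double bond, while C3-C4 drops to a single bond. C4 ends with four different substituents and becomes a stereocentre, and C6 ends as a terminal methylene group. The amino group on C3 stays where it is throughout.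

The saddle point and the minima on both sides of it were optimised at B3LYP-D3(BJ)/def2-SVP in the gas phase; each further level enters as a single point on these same structures. How high is the climb for a formyl group that must stay in contact with both ends of the chain while it moves? What does each of the other levels make of it, and by how much does each differ from the geometry's own level? On conventions, energies are given in electronic energy at B3LYP-D3(BJ)/def2-SVP in the gas phase, unless something else is named, and a barrier is counted from the minimum at the reactant end of the path.

At the geometry's own level the calculation finds a 48.0 kcal/mol barrier in electronic energy above the minimum at the reactant end of the path at B3LYP-D3(BJ)/def2-SVP in the gas phase. With the dispersion term left out, the same structures yield a 48.3 kcal/mol barrier in electronic energy above the minimum at the reactant end of the path at B3LYP/def2-SVP//B3LYP-D3(BJ)/def2-SVP in the gas phase. The next level returns a 47.3 kcal/mol barrier in electronic energy above the minimum at the reactant end of the path at M06-2X/def2-TZVP//B3LYP-D3(BJ)/def2-SVP in the gas phase. The remaining level has a 47.1 kcal/mol barrier in electronic energy above the minimum at the reactant end of the path at ωB97M-V/def2-TZVP//B3LYP-D3(BJ)/def2-SVP in the gas phase.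

The reaction energies are taken in the same order of levels. Between `C/C(N)=C(\N)CC=O` and `C=C(N)[C@](C)(N)C=O` the optimised minima show a reaction energy of 5.4 kcal/mol in electronic energy between the minima at the two ends of the path at B3LYP-D3(BJ)/def2-SVP in the gas phase. Next comes a reaction energy of 6.3 kcal/mol in electronic energy between the minima at the two ends of the path at B3LYP/def2-SVP//B3LYP-D3(BJ)/def2-SVP in the gas phase. It is succeeded by a reaction energy of 3.5 kcal/mol in electronic energy between the minima at the two ends of the path at M06-2X/def2-TZVP//B3LYP-D3(BJ)/def2-SVP in the gas phase. The list closes with a reaction energy of 2.8 kcal/mol in electronic energy between the minima at the two ends of the path at ωB97M-V/def2-TZVP//B3LYP-D3(BJ)/def2-SVP in the gas phase.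

Now the shifts of the barrier against the geometry's own level. In electronic energy in the gas phase, the change from B3LYP-D3(BJ)/def2-SVP to B3LYP/def2-SVP//B3LYP-D3(BJ)/def2-SVP moves the barrier, counted from the minimum at the reactant end of the path, by 0.2 kcal/mol, which counts as about the same. In electronic energy in the gas phase, the change from B3LYP-D3(BJ)/def2-SVP to M06-2X/def2-TZVP//B3LYP-D3(BJ)/def2-SVP moves the barrier, counted from the minimum at the reactant end of the path, by 0.8 kcal/mol, which counts as about the same. In electronic energy in the gas phase, the change from B3LYP-D3(BJ)/def2-SVP to ωB97M-V/def2-TZVP//B3LYP-D3(BJ)/def2-SVP moves the barrier, counted from the minimum at the reactant end of the path, by 1.0 kcal/mol, which counts as about the same.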